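`[CH2:6]=[CH:9][CH:3]=[CH2:1].C1CC1[CH:4]=[O:2]>>C1CC1[C@H:4]1[CH2:6][CH:9]=[CH:3][CH2:1][O:2]1`

`Br/[CH:6]=[CH:9]/[CH:3]=[CH2:1].C1CC1[CH:4]=[O:2]>>Br[C@@H:6]1[CH:9]=[CH:3][CH2:1][O:2][C@H:4]1C1CC1`

The pair shown is made of two reactions of a single class: from left to right as drawn, a hetero-Diels-Alder reaction of a diene with a heterodienophile each time.

Both reactions take the same carbonyl partner, cyclopropanecarbaldehyde, in which C4 bears the cyclopropyl ring and a double bond to O2, and both join it to a chain of four carbons, C6, C9, C3 and C1, with double bonds at C6-C9 and C3-C1. In the hydrogen member the left-hand side is this aldehyde and butadiene, with C6 as a methylene end; in the bromo member it is this aldehyde and a bromobutadiene, with bromine on C6 in place of one hydrogen. The right-hand side of each member is one molecule, a six-membered ring of C4, C6, C9, C3, C1 and O2. The new bonds in both members are C6-C4 and C1-O2. Gone are the double bonds C6-C9, C3-C1 and C4-O2, each drawn single on the right-hand side, while C9-C3, drawn single on the left-hand side, is the double bond of the ring. The one changed group is the bromine of the bromo member, where the hydrogen member has a hydrogen. On the left-hand side it stands on C6, a terminal carbon of the diene and an atom whose bonds change. On the right-hand side it stands on the ring atom C6, next to C4 and C9.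

Which member has the lower, that is the more negative, reaction energy is said only for differences above 1.0 kcal/mol; in the solvent model no structure is relaxed again: reactants and products stand as optimised in the gas phase; for both members the reaction energy is taken between the separate, relaxed molecules of the two sides, right-hand side less left-hand side; what is compared throughout is the electronic reaction energy at B3LYP-D3(BJ)/def2-SVP.

In the gas phase the hydrogen member shows a reaction energy of -22.6 kcal/mol, the bromo member one of -25.2 kcal/mol, so that the bromo member lies 2.6 kcal/mol lower.

In a conductor-like polarizable continuum model of acetonitrile, -20.5 kcal/mol is computed as the reaction energy of the hydrogen member, -22.5 kcal/mol as that of the bromo member; the two differ by 2.0 kcal/mol, with the bromo member the lower.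

The difference, the bromo member's reaction energy less the hydrogen member's, is itself a reaction energy: that of a formal exchange, the bromo member's reaction run forwards and the hydrogen member's run backwards.

The shifts from the gas phase to the conductor-like model of acetonitrile are +2.1 kcal/mol (the hydrogen member) and +2.7 kcal/mol (the bromo member): the difference goes from -2.6 kcal/mol to -2.0 kcal/mol, a change of 0.6 kcal/mol.

In this class, where 479 pairs of 470 reactions are counted, signs aside, the median is 2.1 kcal/mol for a reaction energy's shift and 0.6 kcal/mol for a difference's change, and 1.3 kcal/mol bounds the change in eight pairs out of ten; 337 pairs can be ranked in the gas phase, and in the conductor-like model of acetonitrile the ranking is unchanged in 318, reversed in 1 and lost, as too close, in 18; this pair is part of that count.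

Looking ahead to the next pair of this class, the difference in the gas phase is kept as the estimate in the conductor-like model of acetonitrile, with 1.3 kcal/mol either way covering eight cases out of ten; the lower member stays the lower in 318 of 337 pairs that can be ranked; one reaction energy alone shifts by 2.1 kcal/mol in the median, at least double the 0.6 kcal/mol of a difference; what is measured is the change of medium, not the error of the continuum model.

For this pair the rule is off by 0.6 kcal/mol, a miss within the 1.3 kcal/mol that covers eight pairs in ten; the ranking is the same both times: the bromo member lies lower in the gas phase and in the conductor-like model of acetonitrile.

How often such an estimate holds was counted on some computed cases of the class; for further cases it may hold less often.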